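`Brc1ccc(/[CH:7]=[CH:9]/[CH2:3][B:6]2OCCO2)cc1`

Both reactions move the same boron atom along the same three-carbon chain. B6, held in its ring by two oxygen atoms, starts on the methylene end C3, and a double bond joins C9 to C7. The 4-bromophenyl member is drawn as `Brc1ccc(/[CH:7]=[CH:9]/[CH2:3][B:6]2OCCO2)cc1>>Brc1ccc([C@H:7]([CH:9]=[CH2:3])[B:6]2OCCO2)cc1`, and the 1,3-dioxolan-2-yl member as `C1COC(/[CH:7]=[CH:9]/[CH2:3][B:6]2OCCO2)O1>>C1COC([C@@H:7]([CH:9]=[CH2:3])[B:6]2OCCO2)O1`. In each reaction, B6-C7 forms and B6-C3 breaks in the same step. C3-C9 rises to a double bond and C9-C7 drops to a single bond.

The two reactants differ only in the group on C7: a 4-bromophenyl group in one and a 1,3-dioxolan-2-yl group in the other. This group stands directly on a reacting atom, the carbon that gains the bond to boron. What does exchanging it do to the barrier? Does the transition state change with it? And where does each step end?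

The level is ωB97M-V/def2-TZVP//B3LYP-D3(BJ)/def2-SVP in the gas phase and the energies are given in electronic energy, unless something else is named; a barrier is counted from the reactant at its lowest located minimum. For the exchange on C7, going from the 4-bromophenyl member to the 1,3-dioxolan-2-yl member lowers the barrier in electronic energy above the reactant at its lowest located minimum at ωB97M-V/def2-TZVP//B3LYP-D3(BJ)/def2-SVP in the gas phase by 1.6 kcal/mol, from 40.5 kcal/mol to 38.9 kcal/mol.

The transition states come next. By bond order is meant the Wiberg bond order in the IAO basis, at B3LYP-D3(BJ)/def2-SVP. The varied group stands on C7. The next bond to ask about is B6-C7, the bond that forms at that carbon. Then comes B6-C3, the bond that breaks at the other end of the chain. How far has each of them come in the two saddle structures, and how evenly do they change? For these quantities, the two members are about the same in the mean share of their change in bond order that the two forming and breaking bonds have made, the share of its change in bond order that B6-C7 has made, the share of its change in bond order that B6-C3 has made and the synchronicity, all at the transition state. Where on the path does the saddle point stand? In the calculation, the transition state is central in both members. Within the 1,3-dioxolan-2-yl member, does one of the two bonds stand further on than the other? Here B6-C7 and B6-C3 are about equally far along at the transition state of the 1,3-dioxolan-2-yl member.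

The drawn products carry B6 and the varied group on the same carbon, C7, and the double bond now joins C3 to C9. For the step as a whole, the reaction energy in electronic energy between the separate, relaxed molecules of the two sides at ωB97M-V/def2-TZVP//B3LYP-D3(BJ)/def2-SVP in the gas phase for the 4-bromophenyl member, 4.5 kcal/mol, is higher than that for the 1,3-dioxolan-2-yl member, 0.0 kcal/mol.

For the same pair of reactions, the barrier in electronic energy above the reactant at its lowest located minimum at B3LYP-D3(BJ)/def2-SVP in the gas phase for the 4-bromophenyl member, 42.0 kcal/mol, is higher than that for the 1,3-dioxolan-2-yl member, 38.6 kcal/mol.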